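`CO[C:6](=[S:7])[O:4][c:9]1ccc(-c2ccc(C#N)cc2)cc1>>CO[C:6]([S:7][c:9]1ccc(-c2ccc(C#N)cc2)cc1)=[O:4]`

`CO[C:6](=[S:7])[O:4][c:9]1ccccc1>>CO[C:6]([S:7][c:9]1ccccc1)=[O:4]`

As drawn, from left to right, either reaction is a 1,3 shift of an aryl group from oxygen to sulfur in O-aryl thiono compounds.

The single change between the two structures lies at the ring carbon para to C9: the 4-cyanophenyl member carries a 4-cyanophenyl group there, and the hydrogen member carries a hydrogen atom. In each reactant, the central carbon C6 bears a methoxy group, a double bond to the sulfur atom S7 and a single bond to the oxygen atom O4. O4 is bonded in turn to the ring carbon C9. The aryl group on O4 is therefore a plain phenyl ring in the hydrogen member. In the 4-cyanophenyl member it is a chain of two rings joined by a single bond, with the cyano group para to that bond on the outer ring. In both reactions the C9-S7 bond forms and the C9-O4 bond breaks. The O4-C6 bond rises to a double bond, and the C6-S7 bond drops to a single bond. The carbon that holds the changed group is neither a reacting atom nor a neighbour of one: three ring bonds separate it from C9 on either side. Each product has a methoxy group on C6, a double bond from C6 to O4, and the aryl group on S7, bonded through C9.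

The zero of both barriers is the reactant at its lowest located minimum; which barrier is the lower is said only for gaps over 1.0 kcal/mol; one set of geometries, from the gas phase, serves both media; electronic energy and the level B3LYP-D3(BJ)/def2-SVP apply to every barrier here.

In the gas phase the calculation gives 43.0 kcal/mol for the 4-cyanophenyl member and 44.0 kcal/mol for the hydrogen member; with 1.0 kcal/mol between the two, the barriers are too close to call.

In a conductor-like polarizable continuum model of acetonitrile one finds a barrier of 43.1 kcal/mol for the 4-cyanophenyl member and of 44.3 kcal/mol for the hydrogen member: the 4-cyanophenyl member has the lower barrier, by 1.2 kcal/mol.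

The 4-cyanophenyl member's barrier moves by +0.1 kcal/mol from the gas phase to the conductor-like model of acetonitrile, the hydrogen member's by +0.3 kcal/mol; the hydrogen member's barrier less the 4-cyanophenyl member's makes a gap of +1.0 kcal/mol before the change and of +1.2 kcal/mol after, a move of 0.2 kcal/mol.

With 43 pairs of 48 reactions of this class counted, the median size of a barrier's move is 0.3 kcal/mol, that of a gap's move 0.1 kcal/mol; 0.4 kcal/mol or less is the move of eight gaps in ten; of the 13 pairs whose gap is called in the gas phase, the order in the conductor-like model of acetonitrile is the same in 13, the reverse in none and too close to call in none; the count takes in this pair too.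

Should a further pair of this class come up, the estimate of the gap in the conductor-like model of acetonitrile is the gap in the gas phase, to within 0.4 kcal/mol in eight cases of ten; a single barrier is another matter: its median move, 0.3 kcal/mol, is at least twice the gap's, 0.1 kcal/mol; these numbers are on the change of medium alone, not on how true the continuum model is.

With 0.2 kcal/mol, the move of this pair's gap lies within the allowance of 0.4 kcal/mol; the order of the two is too close to call in the gas phase and called in the conductor-like model of acetonitrile, with the 4-cyanophenyl member the lower.

How often such an estimate holds was counted on some computed cases of the class; for further cases it may hold less often.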